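`COc1ccc([C:7]2=[CH:5][C:8](=[O:1])[C:3](=[O:2])[O:9]2)cc1>>COc1ccc([C:7]([CH:5]=[C:8]=[O:1])=[O:9])cc1.[C-:3]#[O+:2]`

`Cl[C:7]1=[CH:5][C:8](=[O:1])[C:3](=[O:2])[O:9]1>>Cl[C:7]([CH:5]=[C:8]=[O:1])=[O:9].[C-:3]#[O+:2]`

As drawn, from left to right, either reaction is a loss of carbon monoxide from a furan-2,3-dione to an alpha-oxoketene.

The 4-methoxyphenyl member and the chloro member share one reacting core: a five-membered ring of four carbons and one oxygen, carrying two adjacent carbonyl groups. Read round the ring from its oxygen, O9 is bonded to C3, which bears O2 as its carbonyl oxygen; C3 is bonded to C8, which bears O1; C8 is bonded to C5, the one ring carbon with a hydrogen; C5 is double-bonded to C7; and C7 is bonded back to O9. In each reaction as drawn, two bonds break, O9-C3 and C3-C8, and no new bond forms. C3 and O2 leave the ring as carbon monoxide, in which C3-O2 is drawn as a triple bond. O9-C7 rises to a double bond, C8-C5 rises to a double bond, and C5-C7 drops to a single bond. The open chain that stays behind runs from O9 through C7 and C5 to C8 and O1, and this chain is the alpha-oxoketene. The one group that is changed stands on C7. In the 4-methoxyphenyl member, C7 carries a benzene ring with a methoxy group para to the attachment point; in the chloro member, C7 carries a chlorine atom. Neither breaking bond ends at C7. C7 is an end of O9-C7 and of C5-C7, and it is bonded to O9, an end of the breaking O9-C3 bond.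

Which barrier is the lower is said only for gaps over 1.0 kcal/mol; one set of geometries, from the gas phase, serves both media; electronic energy and the level B3LYP-D3(BJ)/def2-SVP apply to every barrier here; a barrier means, for both members, the height above the reactant at its lowest located minimum.

In the gas phase, the 4-methoxyphenyl member has a barrier of 29.2 kcal/mol and the chloro member one of 17.6 kcal/mol; the chloro member's is the lower by 11.6 kcal/mol.

The barriers in a conductor-like polarizable continuum model of toluene are 31.2 kcal/mol for the 4-methoxyphenyl member and 18.7 kcal/mol for the chloro member; the gap is 12.5 kcal/mol, and the lower barrier is the chloro member's.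

Going from the gas phase to the conductor-like model of toluene, the barrier of the 4-methoxyphenyl member moves by +2.0 kcal/mol, that of the chloro member by +1.1 kcal/mol; the chloro member's barrier less the 4-methoxyphenyl member's makes a gap of -11.6 kcal/mol before the change and of -12.5 kcal/mol after, a move of 0.9 kcal/mol.

With 345 pairs of 238 reactions of this class counted, 1.6 kcal/mol is the median size of a barrier's move and 0.2 kcal/mol that of a gap's; eight of ten gaps move by 0.5 kcal/mol or less; among the 196 pairs with a called gap in the gas phase the order is the same in the conductor-like model of toluene for 185, the other way round for none and too close to call for 11; this pair is among those counted.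

Should a further pair of this class come up, the gap in the gas phase carries over to the conductor-like model of toluene as it is, within 0.5 kcal/mol in eight cases of ten; a single barrier is another matter: its median move, 1.6 kcal/mol, is at least twice the gap's, 0.2 kcal/mol; none of these numbers says how accurate the continuum model is.

This pair's own move of the gap, 0.9 kcal/mol, lies beyond the 0.5 kcal/mol that covers eight cases of ten; and the order stands: the lower barrier is the chloro member's in the gas phase and in the conductor-like model of toluene.

How often such an estimate holds was counted on some computed cases of the class; for further cases it may hold less often.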